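`C[Si](C)(C)/[CH:9]=[CH:2]/[CH:7]=[CH:8]\[CH:4]=[CH2:3]`

How high is the barrier for closing this silyl-capped triene, and how much of that number depends on the calculation behind it?

Start with what the drawing shows at the two ends of the chain. C9 bears a trimethylsilyl group and one hydrogen, and its neighbour along the chain is C2. At the other end, C3 is a methylene end bonded to C4. The four carbons between them, C2, C7, C8 and C4, each bear one hydrogen, which leaves the trimethylsilyl group as the one substituent on the chain. The reaction as drawn is `C[Si](C)(C)/[CH:9]=[CH:2]/[CH:7]=[CH:8]\[CH:4]=[CH2:3]>>C[Si](C)(C)[C@H:9]1[CH2:3][CH:4]=[CH:8][CH:7]=[CH:2]1`. The step drawn here, read from left to right, is a 6 pi electrocyclic ring closure.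

The reactant is an open chain of six carbons, running C9, C2, C7, C8, C4, C3, with three double bonds and two single bonds between them in alternation. The double bonds lie between C9 and C2, between C7 and C8, and between C4 and C3. Across the first of these, the trimethylsilyl group and C7 are drawn trans. Across the middle one, C2 and C4 are drawn cis.

One bond is new: C3-C9 forms and joins the two ends of the chain. The double bonds change places along the chain. C2-C9 drops to a single bond, C8-C7 drops to a single bond, and C3-C4 drops to a single bond. C7-C2 rises to a double bond, and C4-C8 rises to a double bond.

The product is a cyclohexadiene, a six-membered ring with two double bonds joined by a single bond. C9 is now a ring carbon and a stereocentre, bearing the trimethylsilyl group and one hydrogen, and C3 is a ring methylene.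

On geometries from B3LYP-D3(BJ)/def2-SVP throughout: electronic energies in the gas phase, with barriers from the reactant at its lowest located minimum. This step's barrier reads 28.1 kcal/mol at B3LYP-D3(BJ)/def2-SVP and 30.5 kcal/mol at ωB97M-V/def2-TZVP, a move by +2.4 kcal/mol. That move has a median of +1.8 kcal/mol in its class (171 steps computed alike) and runs from +1.0 kcal/mol to +3.1 kcal/mol in eight of ten: this step lies inside that span. What to allow for on a next step of this class computed alike: 1.3 kcal/mol around the barrier at B3LYP-D3(BJ)/def2-SVP with the class's median added, as in eight of ten or more of these steps. Tried on this step: 29.9 kcal/mol expected, 30.5 kcal/mol found at ωB97M-V/def2-TZVP: off by 0.6 kcal/mol, inside the allowance.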